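How high is the barrier of this step, and what do I allow for on a next one of its kind?

Let us start from the drawing, `[CH3:1][OH:4].N#CC[N:9]=[CH2:2]>>[CH2:1]=[O:4].N#CC[NH:9][CH3:2]`, and look at what sits on the reacting atoms. As drawn, from left to right, this step is an uncatalysed transfer of two hydrogens from an alcohol to an imine.

The alcohol is methanol, `[CH3:1][OH:4]`. Its carbon, C1, carries three hydrogens, among them H1, and the oxygen O4; O4 carries C1 and one hydrogen, H4. The imine is `[CH2:2]=[N:9]CC#N`. Its carbon C2 is a methylene end: it carries two hydrogens and the double bond to N9. N9 carries that double bond and a cyanomethyl group, so one methylene carbon stands between N9 and the cyano group. Hydrogen is all that C2 bears beyond N9, and the cyanomethyl group is all that N9 bears beyond C2. The cyano group and the methylene carbon next to N9 keep their bonds as drawn.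

Now the bonds that change. On the alcohol's side, H1-C1 breaks and O4-H4 breaks. On the imine's side, H1-C2 forms and H4-N9 forms. The two hydrogens land on the two ends of the imine's double bond, H1 on carbon and H4 on nitrogen. On the right stands formaldehyde, `[CH2:1]=[O:4]`: C1-O4 rises to a double bond, and C1 keeps two hydrogens while O4 bears none. Beside it stands the amine `[CH3:2][NH:9]CC#N`: C2-N9 drops to a single bond, C2 is now a methyl carbon, and N9 bears the former H4 beside its two carbons.

Both barriers are electronic energies in the gas phase, counted from the separated molecules, on geometries from B3LYP-D3(BJ)/def2-SVP. Between B3LYP-D3(BJ)/def2-SVP and ωB97M-V/def2-TZVP this step's barrier moves by +11.1 kcal/mol: from 19.1 kcal/mol to 30.2 kcal/mol. In its class, 76 steps computed alike, the same change comes to +10.8 kcal/mol in the median and to between +10.2 kcal/mol and +12.0 kcal/mol in eight of ten: this step lies inside that span. Add the class's median to a barrier at B3LYP-D3(BJ)/def2-SVP: in eight of ten or more of these steps the sum lay within 1.2 kcal/mol of the barrier at ωB97M-V/def2-TZVP; on a next step of the class allow for as much. For this step too the sum came within the allowance: 29.9 kcal/mol, 0.3 kcal/mol from its barrier at ωB97M-V/def2-TZVP; with nothing added the two barriers lie 11.1 kcal/mol apart; this step is itself among the 76 steps counted.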